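Start with what sits on the reacting atoms. In the alkyne `C[C:5]#[CH:1]`, C5 carries a methyl group and C1 carries a single hydrogen. In the sulfenic acid `COC(=O)C[S:3][OH:4]`, S3 is bonded to a methylene that stands next to a methyl ester, and O4 carries H4. The whole step, as drawn, is `C[C:5]#[CH:1].COC(=O)C[S:3][OH:4]>>COC(=O)C[S@@:3]([C:5](C)=[CH2:1])=[O:4]`. As drawn, from left to right, this step is a syn addition of a sulfenic acid to an alkyne over five centres, giving the vinyl sulfoxide.

Reading the two sides against each other, two bonds form, C1-H4 and C5-S3, and one breaks, O4-H4. In the drawn product, C5 carries both the methyl group and S3, C1 is a methylene end, and O4 stays bonded to S3. The methyl ester is drawn alike on both sides.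

The geometries come from B3LYP-D3(BJ)/def2-SVP, for the saddle point and the minima on both sides alike. Every other level here is a single point on those geometries. For anyone planning around this step, two questions are open. How high is the barrier to this change? And how far does that number differ from level to level, with the geometries left as they are? Unless the sentence names something else, read every energy as electronic energy at B3LYP-D3(BJ)/def2-SVP in the gas phase and every barrier as measured from the separated molecules.

Take the change of basis set alone to begin with: set against B3LYP-D3(BJ)/def2-SVP, B3LYP-D3(BJ)/6-31G(d)//B3LYP-D3(BJ)/def2-SVP moves the barrier, counted from the separated molecules, by 0.6 kcal/mol: the two values count as about the same; both barriers are in electronic energy in the gas phase. The remaining three levels change the functional and the basis set at once, and two of them share a basis set. For the next of these, set against B3LYP-D3(BJ)/def2-SVP, M06-2X/def2-TZVP//B3LYP-D3(BJ)/def2-SVP raises the barrier, counted from the separated molecules, by 7.6 kcal/mol; both barriers are in electronic energy in the gas phase. The level that shares its basis set comes next: set against B3LYP-D3(BJ)/def2-SVP, ωB97M-V/def2-TZVP//B3LYP-D3(BJ)/def2-SVP raises the barrier, counted from the separated molecules, by 6.8 kcal/mol; both barriers are in electronic energy in the gas phase. The remaining level brings another basis set again: set against B3LYP-D3(BJ)/def2-SVP, ωB97X-D/6-311+G(d,p)//B3LYP-D3(BJ)/def2-SVP raises the barrier, counted from the separated molecules, by 9.2 kcal/mol; both barriers are in electronic energy in the gas phase.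

Now for the height of the barrier itself: on the geometries optimised at B3LYP-D3(BJ)/def2-SVP, the saddle point's and those of the minima on both sides, the barrier in electronic energy above the separated molecules in the gas phase comes to 8.8 kcal/mol at B3LYP-D3(BJ)/def2-SVP, 8.2 kcal/mol at B3LYP-D3(BJ)/6-31G(d), 16.4 kcal/mol at M06-2X/def2-TZVP, 15.6 kcal/mol at ωB97M-V/def2-TZVP and 18.0 kcal/mol at ωB97X-D/6-311+G(d,p).

What about the two ends of the step, the vinyl sulfoxide set against the alkyne and the sulfenic acid? The geometry's own level gives a -23.9 kcal/mol reaction energy between the separate, relaxed molecules of the two sides, in electronic energy at B3LYP-D3(BJ)/def2-SVP in the gas phase. With the basis set changed alone, the calculation has a -29.1 kcal/mol reaction energy between the separate, relaxed molecules of the two sides, in electronic energy at B3LYP-D3(BJ)/6-31G(d)//B3LYP-D3(BJ)/def2-SVP in the gas phase. Next in the same order stands a -24.5 kcal/mol reaction energy between the separate, relaxed molecules of the two sides, in electronic energy at M06-2X/def2-TZVP//B3LYP-D3(BJ)/def2-SVP in the gas phase. Then comes a -27.5 kcal/mol reaction energy between the separate, relaxed molecules of the two sides, in electronic energy at ωB97M-V/def2-TZVP//B3LYP-D3(BJ)/def2-SVP in the gas phase. The fifth level has a -20.5 kcal/mol reaction energy between the separate, relaxed molecules of the two sides, in electronic energy at ωB97X-D/6-311+G(d,p)//B3LYP-D3(BJ)/def2-SVP in the gas phase.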